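At the reactant end of the path, before any bond has started to change, the atoms belong to two molecules, and the reaction as drawn runs `COC(OC)[C:2](=[C:8]=[O:3])[C:7](C)=[O:1].C[C:4]#[CH:9]>>COC(OC)[c:2]1[c:8](=[O:3])[c:4](C)[cH:9][o:1][c:7]1C`. The step drawn here, read from left to right, is a [4+2] cycloaddition of an alpha-oxoketene with an alkyne to a 4H-pyran-4-one. The alpha-oxoketene is `COC(OC)[C:2](=[C:8]=[O:3])[C:7](C)=[O:1]`. Its ketene unit is a chain of cumulated double bonds from C2 through C8 to O3, and C8 carries nothing beyond these two neighbours. C2 bears two further groups: a dimethoxymethyl group, which is a single carbon with two methoxy groups and one hydrogen, and an acetyl group, whose carbonyl carbon is C7 and whose oxygen is O1. C7 also carries a methyl group. The reacting chain of this molecule is thus O1, C7, C2, C8: four atoms in a row, joined by a double bond, a single bond and a double bond. The alkyne is `C[C:4]#[CH:9]`, propyne: C4 bears a methyl group, and C9 is the terminal carbon and bears one hydrogen. Two bonds form: O1-C9 joins the acetyl oxygen to the terminal alkyne carbon, and C8-C4 joins the ketene carbon to the methyl-bearing alkyne carbon. No bond breaks outright. The remaining changes are changes of bond order: C7-C2 rises to a double bond, O1-C7 drops to a single bond, C2-C8 drops to a single bond, and C9-C4 drops from a triple to a double bond. C8-O3 is drawn as a double bond in both the ketene and the product. The product is `COC(OC)[c:2]1[c:8](=[O:3])[c:4](C)[cH:9][o:1][c:7]1C`. Its six-membered ring holds one oxygen and five carbons. Going round from the ring oxygen, O1 is bonded to C9, C9 to C4, C4 to C8, C8 to C2, C2 to C7, and C7 back to O1. On this ring C4 bears the methyl group of the alkyne, C8 carries O3 as the ring carbonyl, C2 bears the dimethoxymethyl group, and C7 bears the methyl group of the acetyl unit. Of the ring carbons, C9 alone bears a hydrogen. Energies are electronic, at B3LYP-D3(BJ)/def2-SVP in the gas phase, counted from the complex of the two partners; how far a bond has come means the share made of its change in Wiberg bond order between the path's two ends. 21.0 kcal/mol is the barrier, -60.9 kcal/mol the reaction energy. The saddle point in numbers: O1-C9 2.20 Å (bond order 0.19) and C8-C4 2.07 Å (bond order 0.34). There the two forming bonds have come 24% of their way on the mean; in its class, 102 steps computed alike, the median is 24% and eight of ten lie between 15% and 27%: this step lies inside that span. These steps split at their median reaction energy, -58.8 kcal/mol: the more downhill half has its saddle points at a median of 21%, the other half at 26%: in this class the bonds have come less far at the saddle points of the more downhill steps; this step is of the more downhill half. Its class beside two others computed alike, in the order of their median reaction energies; each gives that median and the median of how far the bonds have come at the saddle points: this step's own class, 102 steps: -58.8 kcal/mol, 24%; 195 steps of the kind a rearrangement of an isocyanide to a nitrile: -19.3 kcal/mol, 61%; 383 steps of the kind an azide-tetrazole ring closure: +0.9 kcal/mol, 36%. Over the steps of this step's class the bond in O1-C9's place is the further along at the saddle point in 0 of every 100, the one in C8-C4's place in 81; in 19 the two are level or no call can be made; in this step C8-C4 is the further along. Within 9 points of the median of this step's class: there lie eight of ten or more of its steps, and so much a next step of the class has to allow for; less far the more downhill that next step is. At the more reliable ωB97M-V/def2-TZVP the median reaction energy for the azide-tetrazole ring closure would be about -5 kcal/mol in place of +0.9 kcal/mol, so over half of the steps counted for it are downhill, not uphill.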